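A: The forecaster saw the structures, the bonds that change, the level and the medium, and it saw no number of the calculation. The step as drawn is `C[C:1]([O:6][C@@:7]([C@H]1CCC(=CC1)C)(C)[CH2:9]CCC(C)(NC(N/N=C(\c1ccccc1)C)=S)C)=[O:4]>>[O:6]=[C:1]([OH:4])C.CC(NC(N/N=C(/C)c1ccccc1)=S)(C)CC/[CH:9]=[C:7](\C)[C@@H]1CC=C(C)CC1`.

B: As drawn, the step is a loss of acetic acid from an acetate. Reading only the drawing, which bonds change?

A: O4-H9 forms, while O6-C7 and C9-H9 break. C1-O4 becomes a single bond, C1-O6 turns into a double bond, and C7-C9 turns into a double bond. In the reactant, C7 carries a methyl group, O6, C9 and a ring carbon. C9 carries H9 and a long chain with a carbon-sulfur double bond. In the product, the former H9 sits on O4.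

B: What did the forecaster make of C7?

A: The forecaster reasoned that tertiary C7 could bear substantial positive charge. It expected a strongly polar and asynchronous transition state. The forecaster pictured something close to a carbocation paired with an acetate plucking the proton from C9.

B: What did that imply for the two breaking bonds?

A: The forecaster expected O6-C7 to be very long at the saddle point, with ion-pair character. C9-H9 should be only moderately stretched, with the proton closer to carbon or roughly shared with O4. Proton transfer should largely come behind the heterolysis.

B: And the height of the barrier?

A: The forecaster reasoned that charge separation would get no help in the gas phase. It judged the step demanding on that account. The chain on C9 should help the developing double bond slightly. The tail of that chain should act mainly through polarisability or weak contacts. The forecaster concluded with one figure for the barrier.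

B: Now the calculation. What stands behind its numbers?

A: OrbMol v2 (a neural network potential) produced both geometries and energies. The potential imitates ωB97M-V with def2-TZVPD. A small network taught on like steps at the potential's target DFT level corrected the electronic energies. Numbers mean gas-phase electronic energy, measured from the starting minimum. For this acetate, the computation gives a barrier that comes to 44.3 kcal/mol. The blind guess of 42.0 kcal/mol for the barrier lies 2.3 kcal/mol under the calculated value. The path began from a single initial conformer.

B: How do the two sides of the step compare?

A: The step comes with a reaction energy of 8.7 kcal/mol, between the two end minima, where the products stay together as one complex.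

B: Now the bonds at the saddle point.

A: The bond orders are Wiberg values, by GFN2-xTB. For the three drawn changes at H9 and O6, the computed structure has O4-H9 with a bond order of 0.27 at the transition state, O6-C7 with a bond order of 0.20 and C9-H9 with a bond order of 0.54. Beside them stand C1-O4 with a bond order of 1.42, C1-O6 with a bond order of 1.51 and C7-C9 with a bond order of 1.34.

B: What are the lengths for the new bond to hydrogen?

A: The optimised structures have O4-H9 of length 1.42 Å at the transition state and O4-H9 at 0.98 Å in the path's last minimum.

B: And the bond to the acetate oxygen?

A: Here the computed geometries show O6-C7 of length 1.47 Å in the path's first minimum and O6-C7 at 2.20 Å at the transition state. The guess of 2.30 Å for O6-C7 is 0.10 Å longer than the calculated value.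

B: Finally, the bond that gives up the proton?

A: For this one, the structures have C9-H9 of length 1.09 Å at the path's start and C9-H9 at 1.24 Å in the transition structure. The guess of 1.28 Å for C9-H9 is 0.04 Å longer than the calculated value. Zero-point energy is missing from the electronic energies, and a hydrogen moves in this step.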